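Reacting atoms as drawn in `O=[C:8]=[CH:4]F.FC(F)[CH:3]=[O:2]>>O=[C:8]1[C@H:4](F)[C@@H:3](C(F)F)[O:2]1`: C4 carries a fluorine and a hydrogen and is double-bonded to C8, the central ketene carbon with its oxygen; C3 is the aldehyde carbon, carrying a hydrogen and the difluoromethyl group, and O2 is its carbonyl oxygen. The step drawn here, read from left to right, is a [2+2] cycloaddition of a ketene with a carbonyl compound to a beta-lactone. Left side: two molecules, fluoroketene and difluoroacetaldehyde. Right side: one molecule, the beta-lactone. C4-C3 forms, joining the former ketene carbon to the former aldehyde carbon. C8-O2 forms as well, and a four-membered ring closes through C8, C4, C3 and O2. C4-C8 drops to a single bond, and C3-O2 drops to a single bond. Worth noting for later: the fluorine and the difluoromethyl group end up on adjacent ring carbons, and C3 and C4 are both drawn as stereocentres, each with its configuration specified. A reaction energy is the difference between the separate, relaxed molecules of the two sides; both levels are run on one set of geometries, from B3LYP-D3(BJ)/def2-SVP; the energies are electronic, in the gas phase. From B3LYP/def2-SVP to B3LYP-D3(BJ)/def2-SVP this step's reaction energy goes from -44.8 kcal/mol to -48.6 kcal/mol: the reaction energy shifts by -3.8 kcal/mol. Over 383 counted steps of this class, the shift has a median of -5.6 kcal/mol, eight of ten from -7.2 kcal/mol to -4.3 kcal/mol; among those counted, this step lies over that span. On a further step of the class, the estimate of the reaction energy at B3LYP-D3(BJ)/def2-SVP is the value at B3LYP/def2-SVP less 5.6 kcal/mol, give or take 1.6 kcal/mol, as far as that span reaches from the median; that margin is on the change of level alone. On this step: -44.8 kcal/mol less 5.6 kcal/mol gives -50.4 kcal/mol; at B3LYP-D3(BJ)/def2-SVP the calculation gives -48.6 kcal/mol, a gap of 1.8 kcal/mol, outside the margin.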